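In `CC[C:9]1=[CH:6][CH2:3][C:8](=[O:1])[C@@H:7]1C>>CC/[C:9]([CH:6]=[CH2:3])=[CH:7]/C.[C-:8]#[O+:1]`, which bonds have to be made and broken? Two bonds break, C3-C8 and C7-C8, and those are the two ring bonds at C8. Between atoms that start apart, nothing new forms. Everything else is a change of order: C3-C6 rises to a double bond, C9-C7 rises to a double bond, and C6-C9 drops to a single bond. C8-O1, drawn double on the left, is drawn triple on the right.

Now look at what carries what. The left side has a five-membered ring. C8 is the carbonyl carbon, bonded to O1, C3 and C7. C9 carries the ethyl group, C7 carries the methyl group, and C3 is a methylene. Take C8 and O1 away and the chain C3, C6, C9, C7 remains, with its double bonds at C3-C6 and C9-C7.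

As drawn, from left to right, this step is a cheletropic loss of carbon monoxide from a cyclic ketone to a diene.

Where do the structures of the calculation come from? The saddle point and the minima on both sides were optimised at B3LYP-D3(BJ)/def2-SVP in the gas phase. The other levels you meet today are single points on those geometries. Three questions are open. How high is the barrier? How large is the reaction energy? And how far do both numbers differ from one level to the next?

Barriers are counted from the reactant at its lowest located minimum; unless something else is named they are given in electronic energy, in the gas phase, at B3LYP-D3(BJ)/def2-SVP.

How high, then, is the saddle point? The calculation gives you a barrier in electronic energy above the reactant at its lowest located minimum at B3LYP-D3(BJ)/def2-SVP in the gas phase that comes to 57.4 kcal/mol. And the right side, with the two molecules apart? There you find a 30.7 kcal/mol reaction energy in electronic energy between the separate, relaxed molecules of the two sides at B3LYP-D3(BJ)/def2-SVP in the gas phase.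

Now change the level and keep every geometry unchanged. What does the next level give for the barrier? Here you have a barrier in electronic energy above the reactant at its lowest located minimum at M06-2X/def2-TZVP//B3LYP-D3(BJ)/def2-SVP in the gas phase that comes to 58.5 kcal/mol. Set against B3LYP-D3(BJ)/def2-SVP, M06-2X/def2-TZVP//B3LYP-D3(BJ)/def2-SVP raises the barrier, counted from the reactant at its lowest located minimum, by 1.1 kcal/mol, both in electronic energy in the gas phase. And the reaction energy? This time you get a 25.2 kcal/mol reaction energy in electronic energy between the separate, relaxed molecules of the two sides at M06-2X/def2-TZVP//B3LYP-D3(BJ)/def2-SVP in the gas phase.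

Two levels remain: one functional with two basis sets. Start with the first of them. What does its single point say of the saddle? It gives a barrier in electronic energy above the reactant at its lowest located minimum at ωB97X-D/6-311+G(d,p)//B3LYP-D3(BJ)/def2-SVP in the gas phase that comes to 62.8 kcal/mol. Set against B3LYP-D3(BJ)/def2-SVP, ωB97X-D/6-311+G(d,p)//B3LYP-D3(BJ)/def2-SVP raises the barrier, counted from the reactant at its lowest located minimum, by 5.4 kcal/mol, both in electronic energy in the gas phase. Its reaction energy? You find a 30.3 kcal/mol reaction energy in electronic energy between the separate, relaxed molecules of the two sides at ωB97X-D/6-311+G(d,p)//B3LYP-D3(BJ)/def2-SVP in the gas phase.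

Now the other basis set. What is the barrier here? You arrive at a barrier in electronic energy above the reactant at its lowest located minimum at ωB97X-D/def2-TZVP//B3LYP-D3(BJ)/def2-SVP in the gas phase that comes to 62.6 kcal/mol. Set against B3LYP-D3(BJ)/def2-SVP, ωB97X-D/def2-TZVP//B3LYP-D3(BJ)/def2-SVP raises the barrier, counted from the reactant at its lowest located minimum, by 5.2 kcal/mol, both in electronic energy in the gas phase. And the two sides? The calculation closes with a 29.2 kcal/mol reaction energy in electronic energy between the separate, relaxed molecules of the two sides at ωB97X-D/def2-TZVP//B3LYP-D3(BJ)/def2-SVP in the gas phase.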